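`O=[C:8]=[CH:5]Cl.CC(C)[CH:9]=[O:4]>>CC(C)[C@@H:9]1[C@@H:5](Cl)[C:8](=O)[O:4]1`

`O=[C:8]=[CH:5]Cl.C[CH:9]=[O:4]>>C[C@H:9]1[C@H:5](Cl)[C:8](=O)[O:4]1`

The two reactions drawn here belong to one class: read from left to right, each is a [2+2] cycloaddition of a ketene with a carbonyl compound to a beta-lactone.

The isopropyl member and the methyl member share their ketene, chloroketene, in which C8 carries a double bond to oxygen and a double bond to C5, and C5 bears the chlorine and one hydrogen. They also share the reacting part of the partner molecule, an aldehyde whose C9 is doubly bonded to O4 and bears one hydrogen. In both reactions, two bonds form: C5-C9 and C8-O4. C5-C8 drops to a single bond, and C9-O4 drops to a single bond. The one group that is changed sits directly on C9, an end of the new C5-C9 bond: it is an isopropyl group in the isopropyl member and a methyl group in the methyl member. Each product is a beta-lactone with a four-membered ring. Its ring runs O4, C9, C5, C8 and closes back to O4, with the chlorine on C5, the varied group on C9 and the carbonyl oxygen on C8.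

The zero of both barriers is the separated molecules; the kind of energy and the level stay the same throughout: electronic energy, at B3LYP-D3(BJ)/def2-SVP; no lower barrier is named where the two lie within 1.0 kcal/mol; both media are asked on one set of geometries, optimised in the gas phase.

In the gas phase, the isopropyl member has a barrier of 12.5 kcal/mol and the methyl member one of 12.2 kcal/mol: the two lie 0.3 kcal/mol apart, too close to call.

The isopropyl member's barrier stands at 11.6 kcal/mol and the methyl member's at 10.5 kcal/mol in a conductor-like polarizable continuum model of acetonitrile; the methyl member's is the lower by 1.1 kcal/mol.

The change from the gas phase to the conductor-like model of acetonitrile moves the isopropyl member's barrier by -0.9 kcal/mol and the methyl member's by -1.7 kcal/mol; the gap between the two, counted as the methyl member's barrier less the isopropyl member's, changes from -0.3 kcal/mol to -1.1 kcal/mol, by 0.8 kcal/mol.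

With 455 pairs of 355 reactions of this class counted, by size, the median move is 0.9 kcal/mol for a barrier and 0.7 kcal/mol for a gap, and eight gaps of ten move by 1.5 kcal/mol or less; the order that is called in the gas phase, in 332 pairs, stands in the conductor-like model of acetonitrile in 306, is turned round in 5 and is too close to call in 21; this pair is among those counted.

Turning to a further pair of the class, the gap in the conductor-like model of acetonitrile is estimated as the gap in the gas phase, plus or minus 1.5 kcal/mol in eight cases of ten; the barriers themselves move somewhat further: 0.9 kcal/mol in the median against 0.7 kcal/mol, less than twice as far; how true the continuum model is lies outside these numbers.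

This pair's gap moves by 0.8 kcal/mol, within the 1.5 kcal/mol that eight of ten keep; the order of the two is too close to call in the gas phase and called in the conductor-like model of acetonitrile, with the methyl member the lower.

How often such an estimate holds was counted on some computed cases of the class; for further cases it may hold less often.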